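Notes to self on this one, starting from the drawing: `N#CC[C:7]1=[CH:9][CH2:6][O:4][S@:1](=O)[CH2:8]1>>N#CC[C:7]([CH:9]=[CH2:6])=[CH2:8].O=[S:1]=[O:4]`. On the left stands a six-membered ring, going round S1, O4, C6, C9, C7, C8 and back to S1. The one substituent on a ring carbon is on C7: a methylene carrying a cyano group, so the cyano group stands one carbon away from the ring. C9, next to it, bears one hydrogen and shares the ring double bond with C7. C8, the other neighbour of C7, is a methylene tied to sulfur. C6 is a methylene tied to O4. S1 bears an exocyclic oxygen besides its ring bonds to O4 and C8, and it is drawn as a stereocentre. O4 bears nothing outside the ring.

As drawn, from left to right, this step is a retro-hetero-Diels-Alder loss of sulfur dioxide from a sultine to a diene.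

Now the account of the bonds. Two bonds break, C8-S1 and C6-O4, and these are the two ring bonds that tie the sulfur-oxygen unit to the carbon chain. S1 and O4 stay bonded to each other and leave with the exocyclic oxygen as one small molecule, the right-hand product. Nothing forms between atoms that were unbonded on the left. What remains is a chain of four carbons, C8, C7, C9, C6, and its bonds get rewritten. C8-C7 rises to a double bond. C9-C6 rises to a double bond. C7-C9 drops to a single bond. On the sulfur side, O4-S1 rises to a double bond, and S1 ends up with two oxygens drawn alike, which removes the stereocentre. In the diene, C8 and C6 are the methylene ends, C9 keeps its hydrogen, and C7 keeps the methylene with the cyano group. That group is drawn the same on both sides. The transition state is exo, and its reacting atoms form a ring of six atoms.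

How far a bond has come means the share that it has made of its change in Wiberg bond order between the path's two ends; energies are electronic, at B3LYP-D3(BJ)/def2-SVP, in the gas phase, counted from the minimum at the reactant end of the path. The step has a barrier of 22.7 kcal/mol and a reaction energy of +10.7 kcal/mol. The saddle point in numbers: C8-S1 2.33 Å (bond order 0.39) and C6-O4 1.97 Å (bond order 0.40). At the saddle point the two breaking bonds have come 57% of their way on the mean; its class, 276 steps computed alike, has a median of 55%, with eight of ten from 53% to 57%: this step lies at the upper edge of that span, within a point of its end. Halved at the median of their reaction energies, +7.3 kcal/mol, these steps show a median of 54% at the saddle points of the less uphill half and of 56% in the other half: in this class the bonds have come less far at the saddle points of the less uphill steps; this step is of the more uphill half. Taken class by class, 167 classes computed alike: the classes' saddle points lie at a median of 26% in the third with the most downhill median reaction energies (-107.9 kcal/mol to -35.0 kcal/mol), 39% in the middle third, 51% in the third at the uphill end (-7.8 kcal/mol to +38.4 kcal/mol); this step's class, at +7.3 kcal/mol, belongs to the last third; for related steps textbooks know this direction, the more downhill the earlier the saddle point, as the Hammond postulate. Eight of ten or more of the steps of this step's class keep within 2 points of its median; allow for as much on a next step of the class; less far the less uphill that next step is.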